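The structure of the reactant, `COC(C[CH2:6][C:4](=O)[CH:5]=[N+:9]=[N-:2])OC`, puts the reacting atoms side by side at one end of an open chain. C5 carries the diazo group, with the formal positive charge on N9 and the formal negative charge on N2. C4, next to it, is a carbonyl carbon, and C6 is the methylene carbon joined to C4. Beyond C6, one further methylene group leads to a carbon with two methoxy groups, a dimethyl acetal. The reaction as drawn is `COC(C[CH2:6][C:4](=O)[CH:5]=[N+:9]=[N-:2])OC>>COC(C[CH2:6][CH:5]=[C:4]=O)OC.[N:9]#[N:2]`. The step drawn here, read from left to right, is a Wolff rearrangement. One molecule, the diazo ketone, stands on the left. Two stand on the right: the ketene `COC(C[CH2:6][CH:5]=[C:4]=O)OC` and dinitrogen, `[N:9]#[N:2]`. The new bond is C6-C5, which joins the methylene carbon to the carbon that held the diazo group. Two bonds are gone. C6-C4 breaks, and C5-N9 breaks. C4-C5, drawn single in the reactant, rises to a double bond. C4 ends as the central carbon of the ketene, with two double bonds and neither hydrogen nor alkyl group on it. N9-N2, drawn double in the diazo group, is drawn triple in dinitrogen, where neither nitrogen carries a formal charge. Throughout this class one molecule becomes two; both reaction energies are differences between the separate, relaxed molecules of the two sides, product side less reactant side; geometries, harmonic frequencies and energies are all computed at B3LYP-D3(BJ)/def2-SVP in the gas phase. This step has an electronic reaction energy of -20.3 kcal/mol; with zero-point energy it stands at -22.9 kcal/mol: a correction of -2.6 kcal/mol. Every vibration keeps some energy even at absolute zero, its zero-point energy; one molecule ends as two, so some vibrations have turned into free motion, and the product side holds less zero-point energy. For the 8,144 computed steps of whatever class in which one molecule becomes two, the largest with 24 non-hydrogen atoms, around a median of -3.8 kcal/mol, four in five of the corrections lie from -5.0 kcal/mol to -2.4 kcal/mol; where no class is known, take 3.8 kcal/mol off the electronic reaction energy and keep a margin of 1.4 kcal/mol. -2.9 kcal/mol is the median correction of 110 counted steps of this one class; four in five of them lie from -3.0 kcal/mol to -2.7 kcal/mol; this step lies over that range. Knowing the class sharpens the estimate: take 2.9 kcal/mol off the electronic reaction energy of a further step to reach the one with zero-point energy, margin 0.2 kcal/mol (how far that range reaches from its median); both margins are on the correction between the two kinds of energy, neither on the level's own error. Worked on this step, the rule by the count of molecules gives -24.1 kcal/mol; computed: -22.9 kcal/mol; 1.2 kcal/mol apart, inside the count's margin of 1.4 kcal/mol. The class's rule, worked likewise: -20.3 kcal/mol less 2.9 kcal/mol gives -23.2 kcal/mol, 0.3 kcal/mol from the computed -22.9 kcal/mol, outside the class's margin of 0.2 kcal/mol; the nearer estimate is the class's. With the geometries unchanged, a better level, ωB97M-V/def2-TZVP, gives this step an electronic reaction energy of -31.3 kcal/mol.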